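`CCOC(=O)[C:8]1=[N:2][C@@H:9](C)[CH2:1]1>>CCOC(=O)[C:8](/[N:2]=[CH:9]/C)=[CH2:1]`

`C[C@@H:9]1[CH2:1][C:8](c2c(F)c(F)c(F)c(F)c2F)=[N:2]1>>C/[CH:9]=[N:2]/[C:8](c1c(F)c(F)c(F)c(F)c1F)=[CH2:1]`

One class holds both reactions shown: taken from left to right as drawn, either one is a four-electron ring opening of a 1-azetine.

Both the ethoxycarbonyl member and the pentafluorophenyl member start from the same kind of ring and end in the same kind of open chain. On the left-hand side stands a four-membered ring holding one nitrogen and three carbons, with one double bond in it. Reading round that ring, the atoms are C1, a methylene carbon, then C8, then N2, then C9, which is bonded to C1 and carries a methyl group. The double bond lies between C8 and N2. On the right-hand side the ring is gone and the chain runs C1, C8, N2, C9. C1-C9 breaks. C1-C8 rises to a double bond, with C1 as a methylene end. N2-C9 rises to a double bond. C8-N2 drops to a single bond. C9 is a stereocentre on the left-hand side; on the right-hand side it is a doubly bonded carbon with one hydrogen. One group differs between the members, the group on C8. In the ethoxycarbonyl member C8 carries an ester group, joined through its carbonyl carbon; in the pentafluorophenyl member C8 carries a benzene ring with five fluorines, joined through a ring carbon. On each side of each reaction the group sits directly on C8, an atom whose bonds change, and next to C1, one end of the bond that breaks.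

Lower means more negative or less positive, and a lower member is named only where the two differ by more than 1.0 kcal/mol; the same structures, those optimised in the gas phase, are used in both media; right-hand side less left-hand side, taken between the reactant and the product, each at its lowest located minimum: that is either member's reaction energy; what is compared throughout is the electronic reaction energy at B3LYP-D3(BJ)/def2-SVP.

Taken in the gas phase, the reaction energy is -9.7 kcal/mol in the ethoxycarbonyl member's case and -5.0 kcal/mol in the pentafluorophenyl member's; the two differ by 4.7 kcal/mol, with the ethoxycarbonyl member the lower.

The ethoxycarbonyl member has a reaction energy of -8.7 kcal/mol in a conductor-like polarizable continuum model of toluene, the pentafluorophenyl member one of -4.6 kcal/mol; the difference comes to 4.1 kcal/mol, and the lower value belongs to the ethoxycarbonyl member.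

Subtracting the ethoxycarbonyl member's reaction energy from the pentafluorophenyl member's gives the energy of a formal exchange: the pentafluorophenyl member's reaction forwards, the ethoxycarbonyl member's backwards.

The ethoxycarbonyl member's reaction energy shifts by +1.0 kcal/mol between the gas phase and the conductor-like model of toluene; the pentafluorophenyl member's shifts by +0.4 kcal/mol; the difference reads +4.7 kcal/mol in the gas phase and +4.1 kcal/mol in the conductor-like model of toluene and so changes by 0.6 kcal/mol.

For 313 pairs from 264 reactions of the class, the median sizes are 0.5 kcal/mol for the shift of a reaction energy and 0.2 kcal/mol for the change of a difference; in eight pairs out of ten the change stays at 0.5 kcal/mol or less; ranking is possible in the gas phase for 232 pairs: in the conductor-like model of toluene the ranking comes out the same in 225, opposite in none, too close to call in 7; this pair was itself counted.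

On a further pair from this class, carry the difference in the gas phase over unchanged; eight times out of ten the difference in the conductor-like model of toluene lies within 0.5 kcal/mol of that; in 225 of the 232 ranked pairs the lower member stays the same; the 0.2 kcal/mol of a difference compares with 0.5 kcal/mol for a reaction energy on its own: at least double; agreement between the two settings is counted; the accuracy of the continuum model is a separate matter.

Held against that rule, this pair's difference changes by 0.6 kcal/mol, outside the rule's 0.5 kcal/mol; the ethoxycarbonyl member stays the lower member, in the gas phase and in the conductor-like model of toluene.

How often such an estimate holds was counted on some computed cases of the class; for further cases it may hold less often.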